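The isobutyl member is `CC(C)C[C:8]1=[C:9](Cl)[C:7](=[O:4])[C:2](=[O:10])[O:1]1>>CC(C)C[C:8]([C:9](Cl)=[C:7]=[O:4])=[O:1].[C-:2]#[O+:10]`, and the 4-acetylphenyl member is `CC(=O)c1ccc([C:8]2=[C:9](Cl)[C:7](=[O:4])[C:2](=[O:10])[O:1]2)cc1>>CC(=O)c1ccc([C:8]([C:9](Cl)=[C:7]=[O:4])=[O:1])cc1.[C-:2]#[O+:10]`.

The two reactions shown share their class: either one, taken from left to right as drawn, is a loss of carbon monoxide from a furan-2,3-dione to an alpha-oxoketene.

Both reactions start from the same five-membered ring, made of O1, C2, C7, C9 and C8, with a chlorine on C9 and two neighbouring carbonyls: C2 carries O10, and C7 carries O4. The left-hand side of each reaction is that one ring compound. On the right-hand side stand two molecules: carbon monoxide, made of C2 and O10, and an open chain. In that chain, C8 carries O1 as a carbonyl, and C9, still holding its chlorine, links C8 to the ketene end, C7 with O4.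

Go through the scheme bond by bond, as you do when checking a reaction drawing. Two bonds are gone: O1-C2 and C2-C7, which held C2 in the ring. The right-hand side joins no new pair of atoms. Among the bonds that remain, O1-C8 rises to a double bond, C7-C9 rises to a double bond, C9-C8 drops to a single bond, and C2-O10 rises to a triple bond. All of this is the same in both members.

The one group that is changed stands on C8 on both sides of each reaction. The isobutyl member has the isobutyl group there, joined through its methylene end. The 4-acetylphenyl member has the 4-acetylphenyl group there, joined through a carbon of its benzene ring, with the acetyl group on the ring carbon opposite. C8 is itself an atom whose bonds change, and it stands next to O1, whose bond to C2 is lost.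

The reaction energies compared come from the single level B3LYP-D3(BJ)/def2-SVP, for the gas phase; the four numbers rest on the structures optimised at B3LYP-D3(BJ)/def2-SVP, on which the harmonic frequencies are computed at the same level; lower means further towards the negative; at 1.0 kcal/mol or less apart, two reaction energies are too close to call; right-hand side less left-hand side, taken between the separate, relaxed molecules of the two sides: that is either member's reaction energy; in the free energies the temperature is 298.15 K and each molecule is an ideal gas at 1 atm; both reactions split one molecule into two; the entropy gained with the new free motion enters only the free energy, with a minus sign.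

Taken in electronic energy, the reaction energy is 26.2 kcal/mol in the isobutyl member's case and 28.8 kcal/mol in the 4-acetylphenyl member's: the isobutyl member is lower in reaction energy by 2.6 kcal/mol.

In free energy the isobutyl member shows a reaction energy of 10.7 kcal/mol, the 4-acetylphenyl member one of 13.1 kcal/mol: a difference of 2.4 kcal/mol, and the isobutyl member lies lower.

Subtracting the isobutyl member's reaction energy from the 4-acetylphenyl member's gives the energy of a formal exchange: the 4-acetylphenyl member's reaction forwards, the isobutyl member's backwards.

The shifts from electronic energy to free energy are -15.5 kcal/mol (the isobutyl member) and -15.7 kcal/mol (the 4-acetylphenyl member); the difference was +2.6 kcal/mol and becomes +2.4 kcal/mol: a change of 0.2 kcal/mol.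

Within the class (341 counted pairs from 235 reactions), a pair's difference changes by a median of 0.3 kcal/mol, against 15.7 kcal/mol for a reaction energy alone, both as sizes; in eight pairs out of ten the change is 0.6 kcal/mol or less; 196 pairs can be ranked in electronic energy, and in free energy the ranking is unchanged in 188, reversed in none and lost, as too close, in 8; this pair was itself counted.

Looking ahead to the next pair of this class, the difference in free energy can be put equal to the one in electronic energy, a rule that is off by 0.6 kcal/mol or less eight times out of ten; in 188 of the 196 ranked pairs the lower member stays the same; one reaction energy alone shifts by 15.7 kcal/mol in the median, at least double the 0.3 kcal/mol of a difference; what is measured is the change of the kind of energy, not the error of the harmonic treatment.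

For this pair the rule is off by 0.2 kcal/mol, a miss within the 0.6 kcal/mol that covers eight pairs in ten; in electronic energy as in free energy, the lower reaction energy belongs to the isobutyl member.

How often such an estimate holds was counted on some computed cases of the class; for further cases it may hold less often.

With the geometries unchanged, a better level, ωB97M-V/def2-TZVP, gives electronic reaction energies of +19.3 kcal/mol for the isobutyl member and +20.1 kcal/mol for the 4-acetylphenyl member. By those values the two reaction energies are too close to rank. In free energy, by the same corrections as above, they become +3.8 kcal/mol for the isobutyl member and +4.4 kcal/mol for the 4-acetylphenyl member, so there the two reaction energies are too close to rank.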